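`FC(F)(F)[C:4]#[N+:3][O-:5].CN(C)C(=O)[C:8]#[N:6]`

Note to self, reading this step off the drawing. C4 bears a trifluoromethyl group and is triple-bonded to N3, which carries the formal plus charge and holds O5 with the formal minus charge: that is `FC(F)(F)[C:4]#[N+:3][O-:5]`. C8 bears a dimethylamide group, joined through its carbonyl carbon, and is triple-bonded to N6: that is `CN(C)C(=O)[C:8]#[N:6]`. The whole step as drawn: `FC(F)(F)[C:4]#[N+:3][O-:5].CN(C)C(=O)[C:8]#[N:6]>>CN(C)C(=O)[c:8]1[o:5][n:3][c:4](C(F)(F)F)[n:6]1`.

The step drawn here, read from left to right, is a 1,3-dipolar cycloaddition of a nitrile oxide to a nitrile.

The left side is two separate molecules. The nitrile oxide offers a chain of three atoms, C4, N3 and O5, and reacts at both ends of it. The nitrile offers its two triple-bonded atoms, C8 and N6. The right side is one neutral molecule, `CN(C)C(=O)[c:8]1[n:6][c:4](C(F)(F)F)[n:3][o:5]1`, built on a five-membered ring of O5, N3, C4, N6 and C8. Two new bonds close that ring: C4-N6 joins the carbon end of the nitrile oxide to the nitrogen of the nitrile, and O5-C8 joins its oxygen end to the nitrile carbon. The two triple bonds of the left side appear on the right side as ring bonds between the same pairs of atoms. The formal charges on N3 and O5 are absent on the product side.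

By reaction energy is meant the difference between the separate, relaxed molecules of the two sides; the geometries come from B3LYP-D3(BJ)/def2-SVP and stay the same at both levels; electronic energies in the gas phase are used throughout. At M06-2X/def2-TZVP this step's reaction energy is -59.0 kcal/mol; at ωB97M-V/def2-TZVP it is -61.7 kcal/mol: a shift of -2.7 kcal/mol. Among the 66 steps counted for this class, the median shift is -3.9 kcal/mol and eight of ten fall between -4.5 kcal/mol and -2.7 kcal/mol; among those counted, this step lies at the upper end of that span. For a further step in this class, its reaction energy at M06-2X/def2-TZVP less 3.9 kcal/mol stands for the one at ωB97M-V/def2-TZVP, usually to within 1.2 kcal/mol, as far as that span reaches from the median; what the margin covers is the shift's spread among the counted steps, not the error of either level. Applied to this step, the rule turns -59.0 kcal/mol into -62.9 kcal/mol (less 3.9 kcal/mol), against -61.7 kcal/mol at ωB97M-V/def2-TZVP, a gap of 1.2 kcal/mol, inside the margin.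

How often such an estimate holds was counted on some computed cases of the class; for further cases it may hold less often.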